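`COC[C:10]1=[C:8](C)[O:4][C:1](=[O:2])[C:3]1=[O:5]`

Study notes on this step. Start with what the drawing gives. The ring has five atoms: O4, C1, C3, C10 and C8. C1 carries the exocyclic oxygen O2 and sits between the ring oxygen O4 and C3. C3 carries the exocyclic oxygen O5, so C1 and C3 are two neighbouring carbonyl carbons. C10 bears the methoxymethyl group, C8 bears the methyl group, and the ring double bond joins C10 and C8. The reaction as drawn: `COC[C:10]1=[C:8](C)[O:4][C:1](=[O:2])[C:3]1=[O:5]>>COC[C:10]([C:8](C)=[O:4])=[C:3]=[O:5].[C-:1]#[O+:2]`.

As drawn, from left to right, this step is a loss of carbon monoxide from a furan-2,3-dione to an alpha-oxoketene.

Two bonds break, O4-C1 and C1-C3, and C1 leaves with O2 as carbon monoxide. O4-C8 rises to a double bond, C3-C10 rises to a double bond, C1-O2 rises to a triple bond, and C10-C8 drops to a single bond.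

The forecaster reasoned that a bond between two carbonyl carbons would be intrinsically weak. O4-C1 was thought to be a stronger ester-type bond. It should give way only once the oxygen lone pairs could feed into the developing carbonyl on C8. The forecaster expected C1-C3 to stretch first and O4-C1 to give way afterward. The forecaster pictured a single saddle with no hidden intermediate, so the path should run in one stage. The transition state should sit central on the path. The forecaster reasoned that the barrier would come from breaking two ring bonds and reorganising the pi system.

Now the calculation. What follows is electronic energy at B3LYP-D3(BJ)/def2-SVP in the gas phase wherever nothing else is named, with each barrier counted from the minimum at the reactant end of the path. The bond orders are of Wiberg's kind, in the IAO basis.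

Take O4-C1 and C1-C3 on the climb: 26% into the stretch of the path in which the bonds change, the electronic energy at B3LYP-D3(BJ)/def2-SVP in the gas phase stands at 22.8 kcal/mol above the minimum at the reactant end of the path; O4-C1 is 1.83 Å long (bond order 0.49), C1-C3 is 1.81 Å long (0.65).

Do the two bonds change together or one after the other? The blind forecast that C1-C3 would change before O4-C1 along the path does not hold: along the path C1-C3 lags behind O4-C1. O4-C1 is half changed at 26% of the stretch of the path in which the bonds change, and C1-C3 is half changed at 42% of that stretch.

Where does the transition state lie? The transition state comes at 50% of that stretch. The blind forecast that the transition state would be central does not hold: judged by how far the bond changes have come, the transition state is late. At the transition state, O4-C1 is further along than C1-C3.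

In the calculation the saddle carries a 29.4 kcal/mol barrier in electronic energy above the minimum at the reactant end of the path at B3LYP-D3(BJ)/def2-SVP in the gas phase. Right beside it stands a 28.9 kcal/mol barrier in electronic energy above the minimum at the reactant end of the path at ωB97M-V/def2-TZVP//B3LYP-D3(BJ)/def2-SVP in the gas phase. On the height of the climb, the blind forecast of 34.0 kcal/mol for the barrier in electronic energy above the minimum at the reactant end of the path at B3LYP-D3(BJ)/def2-SVP in the gas phase came out 4.6 kcal/mol too high.

What shape does the path have? The blind forecast that the path would run in one stage does not hold: the path runs in two stages through a single transition state, with no minimum between them.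

Next, O4-C1 and C1-C3 past the saddle: 99% into the stretch of the path in which the bonds change, the electronic energy at B3LYP-D3(BJ)/def2-SVP in the gas phase stands at 24.9 kcal/mol above the minimum at the reactant end of the path; O4-C1 is 2.51 Å long (bond order 0.07), C1-C3 is 2.73 Å long (0.04).

At 99% of that stretch the path is not yet at its end: the energy there lies 5.3 kcal/mol above the minimum at the product end of the path. The calculation gives a reaction energy of 19.6 kcal/mol in electronic energy between the minima at the two ends of the path at B3LYP-D3(BJ)/def2-SVP in the gas phase.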